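Which bonds change in the step below, and what barrier does the step have? In `C[C:3](=O)[OH:9].N[CH:2](O)O>>C[C:3](=O)[C:2](N)(O)O.[OH2:9]`, C3 of the acid bears a methyl group, a carbonyl oxygen and the hydroxyl group whose oxygen is O9, and C2 of the partner bears an amino group, two hydroxyl groups and H2. In this step, as in every member of its class, a carbon-carbon bond forms, a hydrogen-oxygen bond forms, a carbon-hydrogen bond breaks and a carbon-oxygen bond breaks; the members are steps that start from two molecules, all from a public data set and recomputed here. For the class it counts which bonds change and which of them share an atom, nothing else in the molecules; no member has more than 10 non-hydrogen atoms. The first molecule is acetic acid, and C3 is its carbonyl carbon. The second is a molecule with a single carbon, C2, which is bonded to one nitrogen and two oxygens, and H2 is the one hydrogen on it. At C3, C3-O9 breaks, and the hydroxyl group departs from the acid with its own hydrogen. At C2, C2-H2 breaks. H2 and O9 are joined by the new H2-O9 bond, which gives water, `[OH2:9]`. The two carbons are joined by the new bond C2-C3. At the saddle point C2, C3, O9 and H2 form a ring of four atoms. The product `C[C:3](=O)[C:2](N)(O)O` is a ketone: C3 now bears C2 in place of O9, and C2 bears C3 in place of H2. Counted from the separated molecules: electronic energies, gas phase, geometries from B3LYP-D3(BJ)/def2-SVP throughout. This step's barrier reads 71.4 kcal/mol at B3LYP-D3(BJ)/def2-SVP and 78.2 kcal/mol at ωB97M-V/def2-TZVP, a move by +6.8 kcal/mol. That move has a median of +6.3 kcal/mol in its class (72 steps computed alike) and runs from +4.5 kcal/mol to +8.4 kcal/mol in eight of ten: this step lies inside that span. Add the class's median to a barrier at B3LYP-D3(BJ)/def2-SVP: in eight of ten or more of these steps the sum lay within 2.1 kcal/mol of the barrier at ωB97M-V/def2-TZVP; on a next step of the class allow for as much. This step's own two misses: 6.8 kcal/mol with nothing added, 0.5 kcal/mol with the median added (77.7 kcal/mol against 78.2 kcal/mol); the second is within the allowance. This step is itself among the 72 steps counted.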